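Start with what the drawing shows. The reactant `[H]/[N:2]=[N:9]\C[C:6](=O)[OH:5]` is a short chain. At one end sits a diazene unit, in which the terminal nitrogen N2 carries a hydrogen and is doubly bonded to N9. N9 is tied to a methylene group, and that methylene is tied to C6, the carbon of a carboxylic acid. C6 carries a carbonyl oxygen and the hydroxyl oxygen O5. The product `O=[C:6]1C[N:9]1[NH:2][OH:5]` is a three-membered ring made of C6, the methylene carbon and N9, with the carbonyl oxygen still on C6. Outside the ring N9 carries N2, and N2 now holds both its hydrogen and the hydroxyl group.

So the bookkeeping is short. C6-N9 forms and makes the small ring. O5-N2 forms. C6-O5 breaks. N9-N2 drops to a single bond. The four reacting atoms C6, N9, N2 and O5 make up a ring of four atoms at the transition state.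

What would one expect from the structures alone? The forecaster reasoned that the hydroxyl of an acid should leave poorly and that N9 should be a weak nucleophile. It reasoned that the small lactam ring would be costly, and that trading the double bond between the nitrogens for a nitrogen-oxygen single bond would cost as well. The forecaster concluded that the product should lie well above the reactant, so the transition state was expected to be late. The forecaster pictured N9 starting on C6, with C6-O5 then expected to lengthen. O5 was expected to swing across to N2 only once it had come away from C6, so the forecaster thought that C6-O5 would change before O5-N2. The forecaster inferred that the path would run in two stages through one transition state, ring closure with cleavage and then capture of the hydroxyl. For the barrier it guessed a high value on the grounds of the leaving group, the nucleophile and the product ring.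

Now along the computed path. Two conventions come before any number: energies are given in electronic energy at B3LYP-D3(BJ)/def2-SVP in the gas phase, unless something else is named, and a barrier is counted from the minimum at the reactant end of the path; bond orders are Wiberg bond orders in the IAO basis and charges are IAO charges.

The place to look is the middle of the stretch, where O5 sits between its old partner C6 and its new partner N2, and where N9 faces C6: at 50% of the stretch of the path in which the bonds change the electronic energy at B3LYP-D3(BJ)/def2-SVP in the gas phase is 91.7 kcal/mol above the minimum at the reactant end of the path, with C6-N9 at 1.78 Å (bond order 0.40), O5-N2 at 1.80 Å (0.49), C6-O5 at 1.88 Å (0.46).

Next, where is the top of the path, and how high is it? The transition state lies at 56% of the stretch of the path in which the bonds change. The climb to that point comes out as a barrier of 93.1 kcal/mol in electronic energy above the minimum at the reactant end of the path at B3LYP-D3(BJ)/def2-SVP in the gas phase. A second functional on the same geometry yields a barrier of 95.8 kcal/mol in electronic energy above the minimum at the reactant end of the path at ωB97M-V/def2-TZVP//B3LYP-D3(BJ)/def2-SVP in the gas phase. On the height, the blind forecast of 60.0 kcal/mol for the barrier in electronic energy above the minimum at the reactant end of the path at B3LYP-D3(BJ)/def2-SVP in the gas phase lies 33.1 kcal/mol under the calculated value. The blind forecast that the transition state would be late does not hold: judged by how far the bond changes have come, the transition state is central.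

Beyond the top, the same three distances are worth a further look on the product side: at 74% of the stretch of the path in which the bonds change the electronic energy at B3LYP-D3(BJ)/def2-SVP in the gas phase is 86.1 kcal/mol above the minimum at the reactant end of the path, with C6-N9 at 1.60 Å (bond order 0.74), O5-N2 at 1.57 Å (0.86), C6-O5 at 2.07 Å (0.18).

That leaves the sequence of the bond changes and the shape of the path. As for the hydroxyl and its two partners, the blind forecast that C6-O5 would change before O5-N2 along the path stays open: the calculation does not settle it. The forecast that the path would run in two stages does not hold: the path runs in one stage.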